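In `C[SiH:3](C)[CH2:2][C:5](c1cccc([N+](=O)[O-])c1)=[O:1]` the silicon atom Si3 carries two methyl groups and one hydrogen, and it is bonded to the methylene carbon C2. C2 is bonded in turn to the carbonyl carbon C5, whose oxygen is O1. The remaining substituent on C5 is a benzene ring with a nitro group in the meta position. The step under discussion is `C[SiH:3](C)[CH2:2][C:5](c1cccc([N+](=O)[O-])c1)=[O:1]>>C[SiH:3](C)[O:1][C:5](c1cccc([N+](=O)[O-])c1)=[CH2:2]`. The step drawn here, read from left to right, is a 1,3-shift of a silyl group from carbon to oxygen. Across this step the Si3-O1 bond forms and the Si3-C2 bond breaks. C2-C5 rises to a double bond, and C5-O1 drops to a single bond. The ring and its nitro group stay on C5 on both sides of the arrow.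

The saddle point and the minima on both sides were optimised at B3LYP-D3(BJ)/def2-SVP in the gas phase, and each further level named below is a single point on those geometries. Two questions are open. How high is this saddle point at each level, and how far does each number lie from the one at the level of the geometry?

The level is B3LYP-D3(BJ)/def2-SVP in the gas phase and the energies are given in electronic energy, unless something else is named; a barrier is counted from the reactant at its lowest located minimum. Six levels are available for this one saddle point. With the saddle point and the minima on both sides kept as optimised at B3LYP-D3(BJ)/def2-SVP, the barrier in electronic energy above the reactant at its lowest located minimum in the gas phase comes to 34.9 kcal/mol at B3LYP-D3(BJ)/def2-SVP, 32.9 kcal/mol at B3LYP-D3(BJ)/def2-TZVP, 34.7 kcal/mol at M06-2X/6-311+G(d,p), 33.7 kcal/mol at PBE0-D3(BJ)/def2-SVP, 36.5 kcal/mol at ωB97X-D/def2-SVP and 34.3 kcal/mol at ωB97X-D/def2-TZVP.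

The two sides of the step can be set against each other at the same levels. At the level of the geometry the step carries a -6.4 kcal/mol reaction energy in electronic energy between the separate, relaxed molecules of the two sides at B3LYP-D3(BJ)/def2-SVP in the gas phase. With the second basis set for that functional, the calculation has a -9.1 kcal/mol reaction energy in electronic energy between the separate, relaxed molecules of the two sides at B3LYP-D3(BJ)/def2-TZVP//B3LYP-D3(BJ)/def2-SVP in the gas phase. The next level brings a -7.4 kcal/mol reaction energy in electronic energy between the separate, relaxed molecules of the two sides at M06-2X/6-311+G(d,p)//B3LYP-D3(BJ)/def2-SVP in the gas phase. After it comes a -4.4 kcal/mol reaction energy in electronic energy between the separate, relaxed molecules of the two sides at PBE0-D3(BJ)/def2-SVP//B3LYP-D3(BJ)/def2-SVP in the gas phase. The final pair consists of a -3.8 kcal/mol reaction energy in electronic energy between the separate, relaxed molecules of the two sides at ωB97X-D/def2-SVP//B3LYP-D3(BJ)/def2-SVP in the gas phase and a -6.5 kcal/mol reaction energy in electronic energy between the separate, relaxed molecules of the two sides at ωB97X-D/def2-TZVP//B3LYP-D3(BJ)/def2-SVP in the gas phase.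

What remains is the distance of each barrier from the one at the level of the geometry, taken in the same order. The first comparison changes the basis set alone: going from B3LYP-D3(BJ)/def2-SVP to B3LYP-D3(BJ)/def2-TZVP//B3LYP-D3(BJ)/def2-SVP, in electronic energy in the gas phase, lowers the barrier, counted from the reactant at its lowest located minimum, by 2.0 kcal/mol. The second changes functional and basis set at once: going from B3LYP-D3(BJ)/def2-SVP to M06-2X/6-311+G(d,p)//B3LYP-D3(BJ)/def2-SVP, in electronic energy in the gas phase, moves the barrier, counted from the reactant at its lowest located minimum, by 0.2 kcal/mol, which counts as about the same. The third keeps the basis set and changes the functional: going from B3LYP-D3(BJ)/def2-SVP to PBE0-D3(BJ)/def2-SVP//B3LYP-D3(BJ)/def2-SVP, in electronic energy in the gas phase, lowers the barrier, counted from the reactant at its lowest located minimum, by 1.2 kcal/mol. The fourth is of that same kind: going from B3LYP-D3(BJ)/def2-SVP to ωB97X-D/def2-SVP//B3LYP-D3(BJ)/def2-SVP, in electronic energy in the gas phase, raises the barrier, counted from the reactant at its lowest located minimum, by 1.6 kcal/mol. The fifth changes functional and basis set again: going from B3LYP-D3(BJ)/def2-SVP to ωB97X-D/def2-TZVP//B3LYP-D3(BJ)/def2-SVP, in electronic energy in the gas phase, moves the barrier, counted from the reactant at its lowest located minimum, by 0.6 kcal/mol, which counts as about the same.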